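Let us put the methoxymethyl member on the board: `COC/[N:4]=[C:1](\C)[O:2][C:6](C)=O>>COC[N:4]([C:1](C)=[O:2])[C:6](C)=O`. Reading along it, N4 carries the methoxymethyl group and a double bond to C1, C1 carries a methyl group and O2, and O2 carries the acetyl group through C6. Beside it we write the partner, `C[C:6](=O)[O:2]/[C:1](C)=[N:4]/c1ccoc1`, where a 3-furyl ring stands on N4 and everything else stays as it was. The group we change sits directly on N4, and N4 is an atom that gains a bond. In both members N4-C6 forms and O2-C6 breaks, while C1-O2 rises to a double bond and C1-N4 drops to a single bond. The acetyl group moves from O2 to N4.

What would one expect from these drawings alone? The forecaster reasoned that the lone pair on N4 would do the work. It reasoned that the 3-furyl ring would share the density of that lone pair by conjugation, and that this stabilization would be lost as N4 bonded to C6. The forecaster thought that the methoxymethyl group would leave N4 a more nucleophilic, alkyl-type nitrogen with no conjugation to give up. It expected the ether oxygen to trim that advantage. The forecaster concluded that the methoxymethyl member would have the lower barrier, and it also guessed how wide the gap would be.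

Barriers are counted from the reactant at its lowest located minimum; unless something else is named they are given in electronic energy, in the gas phase, at ωB97M-V/def2-TZVP//B3LYP-D3(BJ)/def2-SVP. The blind forecast that the methoxymethyl member would have the lower barrier holds: the barrier in electronic energy above the reactant at its lowest located minimum at ωB97M-V/def2-TZVP//B3LYP-D3(BJ)/def2-SVP in the gas phase for the 3-furyl member, 19.6 kcal/mol, is higher than that for the methoxymethyl member, 18.2 kcal/mol. On the width of the gap, the blind forecast of 2.5 kcal/mol for the gap by which the methoxymethyl member would lie below the other, both barriers taken in electronic energy above the reactant at its lowest located minimum at ωB97M-V/def2-TZVP//B3LYP-D3(BJ)/def2-SVP in the gas phase, came out 1.1 kcal/mol too large, which counts as a hit. For the pair as a whole, the barrier in electronic energy above the reactant at its lowest located minimum at ωB97M-V/def2-TZVP//B3LYP-D3(BJ)/def2-SVP in the gas phase of the 3-furyl member lies 1.4 kcal/mol above that of the methoxymethyl member.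

Now we look into each transition state, bond by bond. By bond order is meant the Wiberg bond order in the IAO basis, at B3LYP-D3(BJ)/def2-SVP. We begin at N4, where the change was made, and the bond to ask about there is N4-C6. The two members are about the same in the mean share of their change in bond order that the two forming and breaking bonds have made and the share of its change in bond order that N4-C6 has made, all at the transition state. We move across C6 to the bond that breaks: the share of its change in bond order that O2-C6 has made at the transition state of the methoxymethyl member, 45%, is smaller than that at the transition state of the 3-furyl member, 53%. How evenly do the forming and breaking bonds change in each member? The synchronicity at the transition state of the methoxymethyl member, 0.92, is larger than that at the transition state of the 3-furyl member, 0.85. And where on the path does each saddle point stand? The transition state is central in both members. Where does each step end? The reaction energy in electronic energy between the separate, relaxed molecules of the two sides at ωB97M-V/def2-TZVP//B3LYP-D3(BJ)/def2-SVP in the gas phase for the 3-furyl member, -13.3 kcal/mol, is higher than that for the methoxymethyl member, -17.6 kcal/mol. We close with the two barriers once more: the barrier in electronic energy above the reactant at its lowest located minimum at B3LYP-D3(BJ)/def2-SVP in the gas phase for the methoxymethyl member, 16.4 kcal/mol, and that for the 3-furyl member, 17.3 kcal/mol, are about the same.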